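`C[N:4]=[N+:9]=[N-:3].CC(=O)N(C)[C:6](C)=[CH2:1]`

Let us begin with what sits on the reacting atoms. N4 carries a methyl group, while N3, at the far end of the nitrogen chain, carries no substituent and N9 stands between them. On the other side, C1 is a bare methylene end. C6 carries a methyl group and an amide nitrogen, and that nitrogen bears its own methyl group and an acetyl group. We write the step out in full: `C[N:4]=[N+:9]=[N-:3].CC(=O)N(C)[C:6](C)=[CH2:1]>>CC(=O)N(C)[C@:6]1(C)[N:3]=[N:9][N:4](C)[CH2:1]1`.

As drawn, from left to right, this step is a 1,3-dipolar cycloaddition of an azide to an alkene.

Partner A is `C[N:4]=[N+:9]=[N-:3]`, which bears N3, N4 and N9, and partner B is `[CH2:1]=[C:6](C)N(C)C(C)=O`, which bears C1 and C6.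

Reading across the arrow, we see that two bonds have to form, N4-C1 and N3-C6. The new ring holds five atoms: C6, N3, N9, N4 and C1. On the way, C1-C6 drops to a single bond, and so does N4-N9.

What could we say from the drawing alone? The forecaster reasoned that the amide nitrogen would push density toward C1 and leave partial positive character on C6. It mistook N3 for the nucleophilic end of the chain and N4 for an electrophilic site, though in an azide the substituted nitrogen, here N4, is the nucleophilic end and the terminal N3 is the electrophilic one. The forecaster judged that this pairing would go against the strongest frontier interaction, and it reasoned that the barrier should come out somewhat raised. The forecaster argued that the methyl and amide groups on C6 would keep the N3-C6 contact long. It also concluded that N4-C1 would be the bond in front.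

Now let us look at the saddle point itself. The optimised structure has lengths of 2.09 Å for N4-C1 and 2.22 Å for N3-C6 at the transition state.

The forecast of 2.10 Å for N4-C1 is 0.01 Å longer than the calculated value and counts as a hit. For the contact at C6, the forecast of 2.25 Å for N3-C6 is 0.03 Å longer than the calculated value and counts as a hit.

Next we ask how far each bond has come. Bond orders are Wiberg bond orders in the IAO basis and charges are IAO charges, at B3LYP-D3(BJ)/def2-SVP. N4-C1 has made 38% of its change in bond order at the transition state, and N3-C6 has made 33% of its change in bond order.

The blind forecast that N4-C1 would be further along than N3-C6 at the transition state stays open: the calculation does not settle it.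

The three bonds already in place on the drawing show N4-N9 with a bond order of 1.43 at the transition state, C1-C6 with a bond order of 1.49 and N9-N3 with a bond order of 2.10.

Where on the path does this point lie? The transition state is early, and along the path the bonds change in one stage. The motion across the saddle has a single imaginary frequency of 456i cm-1, and in that motion N4-C1 makes up 51% of the stretching of the two forming bonds in the imaginary mode.

Now we turn to the energies. What follows is electronic energy at ωB97M-V/def2-TZVP on geometries from B3LYP-D3(BJ)/def2-SVP in the gas phase, with each barrier counted from the complex of the two partners, wherever nothing else is named.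

What does it cost to bend each partner into shape? The electronic distortion energy of partner A at B3LYP-D3(BJ)/def2-SVP in the gas phase, 21.9 kcal/mol, is larger than that of partner B, 12.8 kcal/mol. Against that bill we set an electronic interaction energy of -18.8 kcal/mol between the two distorted partners at the transition state at B3LYP-D3(BJ)/def2-SVP in the gas phase.

How high is the climb? The calculation gives a 26.1 kcal/mol barrier at ωB97M-V/def2-TZVP//B3LYP-D3(BJ)/def2-SVP in the gas phase, in electronic energy, above the complex of the two partners.

The blind forecast of 21.0 kcal/mol for the barrier in electronic energy above the complex of the two partners at ωB97M-V/def2-TZVP//B3LYP-D3(BJ)/def2-SVP in the gas phase lies 5.1 kcal/mol under the calculated value.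

Where does the step end? On the other side of the saddle we reach the ring, with a -26.2 kcal/mol reaction energy at ωB97M-V/def2-TZVP//B3LYP-D3(BJ)/def2-SVP in the gas phase, in electronic energy, between the minima at the two ends of the path.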